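In `N#Cc1ccc(/[N:8]=[CH:1]/[CH:7]=[N+:9]=[N-:6])cc1>>N#Cc1ccc(-[n:8]2[cH:1][cH:7][n:9][n:6]2)cc1`, the groups on the reacting atoms can be read directly from the structures. N8 bears a benzene ring, and that ring carries a cyano group para to N8. C1 and C7 each bear one hydrogen. N9 and N6 make up the diazo group with C7, and the drawing places a formal positive charge on N9 and a formal negative charge on N6.

The step drawn here, read from left to right, is a ring closure of an alpha-diazoimine to a 1,2,3-triazole.

The reactant is an open chain of five heavy atoms, linked in the order N8, C1, C7, N9, N6. N8 is joined to C1 by a double bond, and this is the imine. C1 is joined to C7 by a single bond, which places the imine carbon directly beside the diazo carbon. N9 is bonded to C7 and N6 alone, and N6 is bonded to N9 alone. N8 and N6 are therefore the two ends of the chain, and the substituted end is N8.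

The product contains a five-membered ring, and it has the same atoms as the reactant, so the step is an isomerisation. N8-N6 forms and closes this ring. That is the one new bond of the step, and no bond breaks as drawn. N8 is then bonded to three atoms: the benzene ring carbon, C1 and N6. N6 now has two ring neighbours, N8 and N9.

Writing the ring with alternating single and double bonds makes the remaining changes visible. In that drawing C1-C7 rises to a double bond, and N8-C1 and C7-N9 each drop to a single bond. N9-N6 stands as a double bond in the diazo group and again in the alternating drawing of the ring. The formal charges of the diazo group are absent from the product as drawn. The benzene ring and its cyano group stay attached to N8 in the product, and C1 and C7 each keep their hydrogen.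

Energies are electronic, at B3LYP-D3(BJ)/def2-SVP in the gas phase, counted from the minimum at the reactant end of the path; how far a bond has come means the share made of its change in Wiberg bond order between the path's two ends. This step's barrier is 7.7 kcal/mol and its reaction energy -16.2 kcal/mol. At the saddle point N8-N6 measures 2.25 Å (bond order 0.32). At the saddle point the forming bond has come 22% of its way; its class, 54 steps computed alike, has a median of 20%, with eight of ten from 16% to 23%: this step lies at the upper edge of that span, within a point of its end. Cut in two at their median reaction energy, -22.4 kcal/mol, these steps part so: the more downhill half has its saddle points at a median of 19%, the other half at 21%: in this class the bonds have come less far at the saddle points of the more downhill steps; this step is of the less downhill half. Over 87 classes computed alike the classes' saddle points lie at a median of 27% in the most downhill third of the classes, by their median reaction energies (-107.9 kcal/mol to -31.5 kcal/mol), of 39% in the middle third and of 51% in the third at the uphill end (-9.5 kcal/mol to +39.7 kcal/mol); this step's class, at -22.4 kcal/mol, stands in the middle third; for related steps textbooks know this direction, the more downhill the earlier the saddle point, as the Hammond postulate. In this step's class the bonds have come within 4 points of the class's median in eight of ten or more of the steps: so much to allow for on a next step of the class; less far the more downhill that next step is.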